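What has to be made and broken, bond by bond, to get from one side to the other of `FC(F)(F)[C:9]([CH:3]=[CH2:4])=[O:8].CCO[CH:5]=[CH2:1]>>CCO[C@@H:5]1[O:8][C:9](C(F)(F)F)=[CH:3][CH2:4][CH2:1]1`?

As drawn, from left to right, this step is a hetero-Diels-Alder reaction of a heterodiene with an alkene.

Two bonds are new on the product side. C4-C1 forms between the two methylene ends, one from each molecule, and O8-C5 forms between the carbonyl oxygen of one molecule and the ethoxy-bearing carbon of the other. No link between two labelled atoms is lost outright; what changes is where the double bonds stand. C9-O8 drops to a single bond, C4-C3 drops to a single bond, and C1-C5 drops to a single bond, while C3-C9 rises to a double bond.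

Now the molecules themselves. The heterodiene is a vinyl ketone whose four-atom chain runs O8, C9, C3, C4, with the carbonyl at one end and a methylene at the other, and the trifluoromethyl group stands on the carbonyl carbon C9. The alkene is ethyl vinyl ether, with C1 as its methylene end and C5 as the carbon that carries the ethoxy group. The product is a single molecule, a dihydropyran: a six-membered ring of five carbons and one oxygen. C5 is a stereocentre there, drawn in one configuration, and it bears two oxygens, O8 and the ethoxy oxygen.

A single level serves throughout, B3LYP-D3(BJ)/def2-SVP in the gas phase, for geometries and harmonic frequencies too; in this class two molecules become one; a reaction energy here is the product side's energy less the reactant side's, taken between the separate, relaxed molecules of the two sides; 298.15 K, every species an ideal gas at 1 atm.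

This step's reaction energy is -40.2 kcal/mol in electronic energy and -21.0 kcal/mol in free energy: a correction of +19.2 kcal/mol.

+15.5 kcal/mol is the entropy term by itself: two freely moving molecules have become one, which trades translation and rotation for vibration; the remaining +3.7 kcal/mol of the correction comes from zero-point energy and thermal enthalpy.

Whatever the class, over 22,021 computed steps in which two molecules become one, the largest with 28 non-hydrogen atoms, the correction has a median of +18.1 kcal/mol, and four in five lie between +16.1 kcal/mol and +19.7 kcal/mol; for a step whose class is not counted, that gives: electronic reaction energy plus 18.1 kcal/mol, margin 2.0 kcal/mol. That count is mostly of cycloadditions, though, and a whole class of any kind can lie outside its margin, often at about 15 kcal/mol.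

In this one class 174 steps are counted: median correction +19.1 kcal/mol, four fifths of them between +18.3 kcal/mol and +19.8 kcal/mol; this step's own correction lies inside that range.

On a further step of the class the estimate of the reaction energy in free energy is its electronic reaction energy plus 19.1 kcal/mol, give or take 0.8 kcal/mol, that range's farthest reach from its median; such a margin covers the correction alone and says nothing of how accurate either reaction energy is.

For this step the count of molecules alone leads to -22.1 kcal/mol, the calculation to -21.0 kcal/mol: a gap of 1.1 kcal/mol, inside the count's margin of 2.0 kcal/mol.

With the class's median instead, -40.2 kcal/mol plus 19.1 kcal/mol makes -21.1 kcal/mol, 0.1 kcal/mol away from the computed -21.0 kcal/mol, inside the class's margin of 0.8 kcal/mol; of the two the class's rule lands nearer.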